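Start with what is drawn, here for the methoxymethyl member: `COC[C:5](=[O:8])[CH:7]=[C:3]=[O:4].[CH:1]#[CH:2]>>COC[c:5]1[o:8][cH:1][cH:2][c:3](=[O:4])[cH:7]1`. The acetoxymethyl member runs the same way with `CC(=O)OC[C:5](=[O:8])[CH:7]=[C:3]=[O:4]` in place of `COC[C:5](=[O:8])[CH:7]=[C:3]=[O:4]`, and both meet acetylene, `[CH:1]#[CH:2]`. C5 carries the carbonyl oxygen O8 and is joined through the carbon C7 to C3, which carries O4 at the end of a ketene. C1 and C2 are the two carbons of the triple bond. Two bonds form, O8-C1 and C3-C2. The product is a six-membered ring with one oxygen in it.

The change sits on the methylene attached to C5. One member has an ether oxygen with a methyl group there, and the other has an ester oxygen with an acetyl group. C5 gets no new bond partner of its own, but it stands right next to O8, one end of a new bond.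

The forecaster judged that neither group would be conjugated with the reacting atoms, and that the effect would be inductive and weak. It reasoned that the ester oxygen would be a poorer donor than the ether oxygen because its lone pair would be tied up with the ester carbonyl. It expected the acetoxymethyl group to withdraw electrons a little more strongly. The forecaster reasoned that a slightly more electron-poor partner would meet acetylene over a marginally lower barrier, and it expected that effect to be small after passing through a saturated carbon and the carbonyl carbon. The forecaster expected the two barriers to come out about the same, with the acetoxymethyl member very slightly lower.

What follows is electronic energy at ωB97M-V/def2-TZVP on geometries from B3LYP-D3(BJ)/def2-SVP in the gas phase wherever nothing else is named, with each barrier counted from the separated molecules. The blind forecast that the two barriers would come out about the same does not hold: the barrier in electronic energy above the separated molecules at ωB97M-V/def2-TZVP//B3LYP-D3(BJ)/def2-SVP in the gas phase for the methoxymethyl member, 23.8 kcal/mol, is higher than that for the acetoxymethyl member, 22.5 kcal/mol. On the size of the gap, the blind forecast of 0.4 kcal/mol for the gap between the two barriers in electronic energy above the separated molecules at ωB97M-V/def2-TZVP//B3LYP-D3(BJ)/def2-SVP in the gas phase came out 0.9 kcal/mol too small. In the calculation, the barrier in electronic energy above the separated molecules at ωB97M-V/def2-TZVP//B3LYP-D3(BJ)/def2-SVP in the gas phase of the methoxymethyl member lies 1.3 kcal/mol above that of the acetoxymethyl member.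

Now the transition states of the two members. The charges are IAO charges and the bond orders are of Wiberg's kind, in the IAO basis, at B3LYP-D3(BJ)/def2-SVP. The question to put is what the group does at O8, right beside its carbon, and at C1, the new partner of O8. Then come C3 and C2 at the other end of the chain, joined by the second new bond. For these atoms and bonds, the two members are about the same in the mean share of their change in bond order that the two forming bonds have made, the charge on O8, the charge on C3, the charge on C1, the charge on C2 and the synchronicity, all at the transition state. As for the position on the path, the transition state is early in both members.

Both reactions end in the drawn ring compounds, `COC[c:5]1[cH:7][c:3](=[O:4])[cH:2][cH:1][o:8]1` and `CC(=O)OC[c:5]1[cH:7][c:3](=[O:4])[cH:2][cH:1][o:8]1`, with the group still on C5. For the whole step, the reaction energy in electronic energy between the separate, relaxed molecules of the two sides at ωB97M-V/def2-TZVP//B3LYP-D3(BJ)/def2-SVP in the gas phase for the acetoxymethyl member, -56.4 kcal/mol, is lower than that for the methoxymethyl member, -55.1 kcal/mol. Back at the barriers, the barrier in electronic energy above the separated molecules at B3LYP-D3(BJ)/def2-SVP in the gas phase for the acetoxymethyl member, 15.9 kcal/mol, and that for the methoxymethyl member, 16.5 kcal/mol, are about the same.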